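`CS(=O)(=O)[N:9]=[N+:1]=[N-:8].COC[CH:4]=[C:5](C)C`

Notes on this one, structures first. The azide carries a methanesulfonyl group on N9, the nitrogen bonded to sulfur; then comes N1 with its formal plus charge, then N8 at the end of the chain with its formal minus charge. On the alkene, C4 carries one hydrogen and a methylene bearing the methoxy group, while C5 carries two methyl groups and no hydrogen. The reaction as drawn: `CS(=O)(=O)[N:9]=[N+:1]=[N-:8].COC[CH:4]=[C:5](C)C>>COC[C@@H:4]1[N:8]=[N:1][N:9](S(C)(=O)=O)[C:5]1(C)C`.

Now walk through it. N9, the sulfonyl end of the azide, becomes bonded to C5, the carbon with the two methyl groups. N8, the other end, becomes bonded to C4, the carbon on the methoxymethyl side. Two bonds form, N9-C5 and N8-C4, and nothing is drawn as breaking. N9-N1 drops to a single bond, and C5-C4 drops to a single bond. The azide chain and the alkene carbons thus close up into one ring, so the product `COC[C@@H:4]1[N:8]=[N:1][N:9](S(C)(=O)=O)[C:5]1(C)C` is a five-membered ring, read around as C4, N8, N1, N9, C5. Inside it N1-N8 is drawn as a double bond, just as in the azide, and N9 still carries the sulfonyl group. The product has no formal charges. C5 now has four neighbours, two methyl carbons, N9 and C4, and no hydrogen. C4 is the one stereocentre as drawn. The methoxy group and the sulfonyl oxygens stand outside the bonds that change. At the transition state the reacting atoms form a ring of five atoms: N9, N1, N8, C4 and C5.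

How high is the barrier for this step?

Each number in a solvent rests on single points at the gas-phase geometries, in electronic energy at B3LYP-D3(BJ)/def2-SVP, and is set against the gas phase; the barrier is counted from the complex of the two partners; up to 0.5 kcal/mol counts as about the same. The calculation finds a barrier of 18.4 kcal/mol in the gas phase. In the conductor-like model acetonitrile lowers the barrier by 0.1 kcal/mol and toluene lowers it by 0.1 kcal/mol: both count as about the same as in the gas phase. In SMD acetonitrile lowers the barrier by 1.0 kcal/mol and toluene lowers it by 1.1 kcal/mol. Between the conductor-like model and SMD the barrier differs most for toluene: by 1.0 kcal/mol, SMD's being the lower. By charge is meant the IAO charge. The labelled atoms are the azide nitrogens N9, N1 and N8 and the alkene carbons C4 and C5: N9-C5 and N8-C4 form, while N9-N1 and C5-C4 each drop to a single bond. At the transition state the labelled atoms bear 0.16 e less charge, signs aside, than at the reactant end of the path. Of every 100 steps computed alike whose labelled atoms bear over 0.10 e less charge, signs aside, at the transition state, acetonitrile in the conductor-like model lowers the barrier in 31, leaves it about the same in 35 and raises it in 34: this step is one of the 35 with about the same barrier; in SMD acetonitrile lowers this step's barrier.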